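Faced with `CC[N:7](/[CH:4]=[N:1]/c1ccccc1Cl)[C:5](C)=O>>CC/[N:7]=[CH:4]/[N:1](c1ccccc1Cl)[C:5](C)=O` the forecaster pictured C5 bridging both nitrogens at once.

As drawn, from left to right, this step is a 1,3-shift of an acyl group between the two nitrogens of an amidine.

I read the drawing for myself. On the left, N7 carries the ethyl group, the acetyl group and C4. C4 is doubly bonded to N1, and N1 bears the ortho-chlorophenyl ring. On the right, the acetyl group stands on N1 and C4 is doubly bonded to N7. C5-N1 forms. C5-N7 breaks. N7-C4 rises to a double bond. C4-N1 drops to a single bond. That reading is settled, and I move on.

Now the expectations, beginning with the height of the barrier. The forecaster reasoned that the amide stabilisation of the reactant would be partly given up before the new one was gained. It also reasoned that the amidine would hold both nitrogens in place. It assumed that no bond would break fully before the other formed. The forecaster thought the ortho-chlorophenyl ring would make N1 a weaker nucleophile and nudge the barrier upward. It expected the ethyl group on N7 to help C5-N7 let go. The forecaster weighed these points and fixed a value for the barrier.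

The geometry comes next. The forecaster reasoned that the two amides would be of comparable strength. It expected C5 to stand almost symmetrically between the two nitrogens. The forecaster guessed a length for each partial bond, with C5-N7 a little shorter than C5-N1. It concluded that the transition state would be central.

Now I turn to the calculation. It locates a saddle point with a single imaginary frequency of 297i cm-1. I ask what that mode moves. Of the stretching of the two forming and breaking bonds in the imaginary mode, C5-N7 makes up 59%.

I start with the bond that goes. The reactant has a C5-N7 distance of 1.42 Å at the reactant end of the path. The saddle point stretches this to a C5-N7 distance of 1.79 Å at the transition state. The forecast of 1.90 Å for C5-N7 turned out 0.11 Å too long, which counts as a hit.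

I take the new bond now. The saddle point has a C5-N1 distance of 1.74 Å. The forecast of 2.00 Å for C5-N1 turned out 0.26 Å too long. The product has a C5-N1 distance of 1.42 Å at the product end of the path.

Lengths alone leave me short of an answer on progress, and I need bond orders for that. For all that comes here, charges are IAO charges and bond orders are Wiberg bond orders in the IAO basis, at B3LYP-D3(BJ)/def2-SVP. The saddle point shows a bond order of 0.56 for C5-N1 at the transition state and a bond order of 0.52 for C5-N7. Inside the amidine unit I read a bond order of 1.53 for N7-C4 and a bond order of 1.35 for C4-N1. C5-N1 has made 52% of its change in bond order. C5-N7 has made 52% of its change in bond order. The calculation also gives a synchronicity of 1.00 at the transition state. As for the position on the path, the blind forecast that the transition state would be central holds: this is a central transition state.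

I set the charges side by side, atom by atom. C5 has 0.43 e on C5 at the reactant end of the path and 0.45 e on C5 at the transition state. N7 has -0.16 e on N7 at the reactant end of the path and -0.23 e on N7 at the transition state. N1 has -0.32 e on N1 at the reactant end of the path and -0.23 e on N1 at the transition state.

Only the energies remain. Unless the sentence names something else, read every energy as free energy (harmonic, 1 atm) at ωB97X-D/def2-SVP on geometries from B3LYP-D3(BJ)/def2-SVP in the gas phase and every barrier as measured from the minimum at the reactant end of the path. I take the balance of the whole step now, which comes to a 4.6 kcal/mol reaction energy in free energy (harmonic, 1 atm) between the minima at the two ends of the path at ωB97X-D/def2-SVP//B3LYP-D3(BJ)/def2-SVP in the gas phase. Then I come to the climb itself. Level after level on the same structures (the saddle point and the minima on both sides, from B3LYP-D3(BJ)/def2-SVP), the barrier in free energy (harmonic, 1 atm) above the minimum at the reactant end of the path in the gas phase reads 34.0 kcal/mol at B3LYP-D3(BJ)/def2-SVP, 34.3 kcal/mol at B3LYP-D3(BJ)/6-31G(d), 37.1 kcal/mol at M06-2X/6-31G(d), 32.5 kcal/mol at PBE0-D3(BJ)/def2-SVP and 34.5 kcal/mol at ωB97X-D/def2-SVP. The blind forecast of 31.0 kcal/mol for the barrier in free energy (harmonic, 1 atm) above the minimum at the reactant end of the path at ωB97X-D/def2-SVP//B3LYP-D3(BJ)/def2-SVP in the gas phase turned out 3.5 kcal/mol too low.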